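The methyl member: `CC(=O)[N-:5][N+:7](C)=[CH2:6].C[C:4]#[CH:8]>>CC(=O)[N:5]1[N:7](C)[CH2:6][C:4](C)=[CH:8]1`. The bromo member: `CC(=O)[N-:5][N+:7](C)=[CH2:6].Br[C:4]#[CH:8]>>CC(=O)[N:5]1[N:7](C)[CH2:6][C:4](Br)=[CH:8]1`.

One class holds both reactions shown: taken from left to right as drawn, either one is a 1,3-dipolar cycloaddition of an azomethine imine to an alkyne.

Same in both reactions: the azomethine imine on the left-hand side. N5 carries a formal negative charge and the acetyl group, N7 carries a formal positive charge and a methyl group, and N7 is double-bonded to the methylene carbon C6. Its partner on the left-hand side is a terminal alkyne with the triple bond C4-C8 and a hydrogen on C8. The right-hand side of each reaction is one neutral molecule with a five-membered ring. The ring runs N5, N7, C6, C4, C8 and back to N5. The same two new bonds appear in both reactions: C6-C4 forms and N5-C8 forms. No link between two atoms is gone outright. C6-N7 drops to a single bond, and C4-C8 drops from a triple to a double bond.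

One group is changed, the one on C4: the methyl member has a methyl group there, the bromo member a bromo group. On the left-hand side it is on the alkyne carbon C4, and on the right-hand side on the ring carbon C4. On both sides it sits directly on an atom whose bonds change, one bond away from C8.

Two reaction energies within 1.0 kcal/mol of each other are too close to call; otherwise the more negative one is named as the lower; the same structures, those optimised at B3LYP-D3(BJ)/def2-SVP, are used at both levels; the reaction energies compared are electronic ones, for the gas phase; either member's reaction energy is a difference between the separate, relaxed molecules of the two sides: right-hand side less left-hand side.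

At B3LYP-D3(BJ)/def2-SVP the methyl member shows a reaction energy of -63.5 kcal/mol, the bromo member one of -67.6 kcal/mol: a difference of 4.1 kcal/mol, and the bromo member lies lower.

At B3LYP-D3(BJ)/def2-TZVP the reaction energy of the methyl member is -55.5 kcal/mol and that of the bromo member -60.5 kcal/mol; the bromo member's reaction energy is the lower of the two, by 5.0 kcal/mol.

The bromo member's reaction energy less the methyl member's equals the energy of an exchange on paper, in which the bromo member's reaction runs forwards and the methyl member's backwards.

On going from B3LYP-D3(BJ)/def2-SVP to B3LYP-D3(BJ)/def2-TZVP the reaction energy of the methyl member shifts by +8.0 kcal/mol, the one of the bromo member by +7.1 kcal/mol; with its sign, the difference is -4.1 kcal/mol before and -5.0 kcal/mol after the change, 0.9 kcal/mol apart.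

In this class, where 263 pairs of 257 reactions are counted, this change of level shifts a reaction energy by 9.1 kcal/mol and the difference within a pair by 0.4 kcal/mol, median sizes; in eight pairs out of ten the difference changes by at most 0.8 kcal/mol; for the 197 pairs that can be ranked at B3LYP-D3(BJ)/def2-SVP, the ranking at B3LYP-D3(BJ)/def2-TZVP is the same in 189, reversed in none and too close to call in 8; this pair is one of the pairs counted for the class.

For a pair of the class that was not counted, the difference at B3LYP-D3(BJ)/def2-SVP is kept as the estimate at B3LYP-D3(BJ)/def2-TZVP, with 0.8 kcal/mol either way covering eight cases out of ten; of the 197 ranked pairs the ranking survives in 189; one reaction energy alone shifts by 9.1 kcal/mol in the median, at least double the 0.4 kcal/mol of a difference; the accuracy of either level is not what these counts test.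

This pair: a change of 0.9 kcal/mol in the difference, outside the 0.8 kcal/mol that covers eight pairs in ten; the ranking is the same both times: the bromo member lies lower at B3LYP-D3(BJ)/def2-SVP and at B3LYP-D3(BJ)/def2-TZVP.

How often such an estimate holds was counted on some computed cases of the class; for further cases it may hold less often.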